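How high is the barrier when the norbornene adds to the tetrazine ring of this substrate? Here is the step as drawn:

`C1N=C([C@@H](Oc2cccc(c2C)NC(=O)c2ccc(-[c:10]3[n:7][n:11][c:6](C)[n:4][n:3]3)cc2)CC)NC1.C1[C@H]2C[C@@H](C1)[CH:1]=[CH:5]2>>[C@H]12C[C@@H]([C@H:5]3[C@:6]4(C)[N:4]=[N:3][C@:10](c5ccc(cc5)C(Nc5cccc(c5C)O[C@@H](CC)C5NCCN=5)=O)([C@@H:1]23)[N:7]=[N:11]4)CC1`

Read left to right, the step is a cycloaddition of an alkene to a tetrazine, as far as the bicycle that still holds nitrogen.

Start with the structures. The substrate carries a tetrazine ring of six atoms. Its ring atoms are C10, N3, N4, C6, N11 and N7. C10 bears a benzene ring with an amide group on it, and C6 bears a methyl group. The two ring carbons therefore carry different groups. In the norbornene, the double bond is C1-C5. Each of C1 and C5 carries one hydrogen and is joined to a bridgehead carbon.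

Two bonds form: C10-C1 and C6-C5. Reading the product, C1-C5 becomes a single bond. C10-N3, C10-N7, N4-C6 and C6-N11 each drop to a single bond, while N3-N4 and N11-N7 rise to double bonds. The nitrogens stay in the product, as two bridges between C10 and C6. OrbMol v2 (a neural network potential) produced both energies and geometries. The potential imitates ωB97M-V/def2-TZVPD. A small network trained on similar steps at the potential's target DFT level corrected both geometries and energies.

That leaves several open questions. Do the two new bonds have the same length at the transition state? With different groups on C10 and C6, the answer is worth having: C10-C1 at the transition state, 2.20 Å, is longer than C6-C5, 2.15 Å. For scale, the new bonds measure C10-C1 at 1.56 Å in the path's last minimum and C6-C5 at 1.55 Å in the path's last minimum.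

How much bonding do those contacts carry at the transition state? Here GFN2-xTB gave charges and Wiberg bond orders. The saddle point has C10-C1 with a bond order of 0.26 at the saddle point and C6-C5 with a bond order of 0.30. The alkene bond there shows C1-C5 with a bond order of 1.52.

And the tetrazine ring? On the side of C10, the saddle point has C10-N3 with a bond order of 1.22 and C10-N7 with a bond order of 1.25. On the side of C6, it has N4-C6 with a bond order of 1.22 and C6-N11 with a bond order of 1.25. The two nitrogen pairs show N3-N4 with a bond order of 1.55 and N11-N7 with a bond order of 1.51.

Which partner gives electrons? In the calculation, the norbornene has given up electron density at the transition state, and the substrate has taken up electron density at the saddle point.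

Now back to the opening question. For the energies, barriers are counted from the separated molecules, in gas-phase electronic energy. The calculation gives this step a barrier of 7.8 kcal/mol. And where does the step finish? The balance between the two sides is a -29.0 kcal/mol reaction energy between the separate, relaxed molecules of the two sides. The path was followed from one starting conformer.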